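How high is the barrier for this step, and how long are the two forming bonds at its transition state: `c1cc(ccc1[C:8]#[CH:4])/C=N/NC(=O)Nc1c(cccc1C)C.C([N:3]=[N+:2]=[N-:1])c1ccc(F)cc1>>N(c1c(C)cccc1C)C(N/N=C/c1ccc(cc1)-[c:8]1[cH:4][n:3](Cc2ccc(F)cc2)[n:2][n:1]1)=O`?

The forecaster thought that both new bonds would form in a single step. The forecaster saw the structures, the bonds that change, the method and the questions, and no number.

Read left to right, the step is a cycloaddition of an azide to a terminal alkyne that gives the 1,4-triazole.

Let us read the drawing together. In the substrate, C8 carries the benzene ring and C4 carries a hydrogen. In the fluorobenzyl azide, N3 carries the methylene group and N1 is the terminal nitrogen. In the product, C4-N3 and C8-N1 are the new bonds.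

Now follow the forecaster's thinking on the barrier. The forecaster reasoned that the distant hydrazone and urea portion should hardly affect the reacting centre. It reasoned that the methylene group would insulate the azide from the fluorinated ring, so the azide should behave much like a simple alkyl one. The forecaster argued that the azide would have to bend and the alkyne would have to distort before the orbitals could overlap well. It thought that this distortion cost would make up much of the barrier. It judged that neither partner would be strongly activated. Conjugation of the aryl group with the alkyne should lower that cost slightly, and dispersion contact in the gas phase should also help. The forecaster concluded that the barrier should resemble that of an ordinary alkyl azide adding to an aryl acetylene.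

On the lengths, the forecaster expected both forming bonds to be long and the transition state to be mildly asynchronous. It reasoned that C4 would be the more open carbon. It also reasoned that the aryl group could stabilise electron density developing at C8. The forecaster therefore expected C4-N3 to be the shorter forming bond and C8-N1 the longer one.

Let us turn to the calculation. The neural network potential OrbMol v2 yielded both geometries and energies. The potential approximates ωB97M-V/def2-TZVPD. Energies and geometries both carry a correction from a small network taught on similar steps at the potential's target DFT level. Counting starts at the separated molecules, in gas-phase electronic energy.

This step carries an activation barrier of 19.8 kcal/mol. The blind forecast of 18.0 kcal/mol for the barrier came out 1.8 kcal/mol too low. Overall the balance is a reaction energy of -75.4 kcal/mol between the isolated, relaxed molecules of the two sides. The barrier rests on one starting conformer.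

How far have the bonds changed at the transition state? GFN2-xTB gave the Wiberg bond orders and the charges. The forming bonds come out with C4-N3 with a bond order of 0.27 in the transition state and C8-N1 with a bond order of 0.24. The alkyne part has C4-C8 with a bond order of 2.52. The azide part has N3-N2 with a bond order of 1.45 and N2-N1 with a bond order of 2.10.

As a yardstick for the distances, take a C4-N3 distance of 1.35 Å at the path's end and a C8-N1 distance of 1.36 Å at the path's product end.

Now for the two lengths you asked about. The optimised structure has C4-N3 measuring 2.10 Å at the transition state. The forecast of 2.12 Å for C4-N3 lay 0.02 Å too long. Beside it stands a C8-N1 distance of 2.20 Å at the saddle. The forecast of 2.25 Å for C8-N1 was 0.05 Å too long.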